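Student: Here is the step `Cl[C:6]#[N+:8][O-:3].FC(F)(F)Oc1ccc([C:4]#[N:5])cc1>>FC(F)(F)Oc1ccc(-[c:4]2[o:3][n:8][c:6](Cl)[n:5]2)cc1`. Which bonds are made and broken, and what can the calculation tell me about it?

Tutor: Two bonds have to be made, C6-N5 and O3-C4, and what has to give way is one bond out of each of the triple bonds C6-N8 and N5-C4, which are double bonds on the product side. The step drawn here, read from left to right, is a 1,3-dipolar cycloaddition of a nitrile oxide to a nitrile. Let us take the molecules one at a time, beginning on the left. The nitrile oxide is `Cl[C:6]#[N+:8][O-:3]`, a linear drawing of three heavy atoms in a row, C6, N8 and O3, with a chlorine atom on C6 at the end of the row. It carries a formal plus charge on N8 and a formal minus charge on O3, and N8-O3 is drawn as a single bond. The nitrile is `FC(F)(F)Oc1ccc([C:4]#[N:5])cc1`. Its C4 is joined to N5 and to a benzene ring, and the para position of that ring carries a trifluoromethoxy group, attached through its oxygen atom. On the right stands one molecule, `FC(F)(F)Oc1ccc(-[c:4]2[o:3][n:8][c:6](Cl)[n:5]2)cc1`, drawn with no formal charges. Three atoms of its five-membered ring, C6, N8 and O3, come from the nitrile oxide, and two, C4 and N5, come from the nitrile. In that ring, C4 stands between O3 and N5 and holds the benzene ring, while C6 stands between N8 and N5 and holds the chlorine atom.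

Each reaction energy is taken between the separate, relaxed molecules of the two sides; all energies are electronic energies in the gas phase; one set of geometries, optimised at B3LYP-D3(BJ)/def2-SVP, serves both levels. The reaction energy of this step is -66.2 kcal/mol at B3LYP-D3(BJ)/def2-SVP, -60.5 kcal/mol at B3LYP-D3(BJ)/def2-TZVP: a shift of +5.7 kcal/mol. For this class (66 counted steps), the same change of level shifts the reaction energy by +5.7 kcal/mol in the median, by +4.7 kcal/mol to +6.2 kcal/mol in eight of ten; this step is among those counted and lies inside that span. As to a further step of the class, the class's rule gives that step's reaction energy at B3LYP-D3(BJ)/def2-TZVP as the one at B3LYP-D3(BJ)/def2-SVP plus 5.7 kcal/mol, allowing 1.0 kcal/mol (how far that span reaches from its median); such a margin covers the move from one level to the other and says nothing of the error left at the second. Worked on this step, -66.2 kcal/mol plus 5.7 kcal/mol makes -60.5 kcal/mol: the value at B3LYP-D3(BJ)/def2-TZVP, to the tenth.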